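`C[Se@@:7](=[O:5])[CH2:4]/[CH:8]=[CH:9]/c1ccccc1`

The bond to be made is C9-O5 and the bond to be broken is C4-Se7, in the reaction as drawn: `C[Se@@:7](=[O:5])[CH2:4]/[CH:8]=[CH:9]/c1ccccc1>>C[Se:7][O:5][C@@H:9](c1ccccc1)[CH:8]=[CH2:4]`. The step drawn here, read from left to right, is a [2,3]-sigmatropic rearrangement of an allylic sulfoxide or selenoxide (the Mislow-Evans type). The reactant `C[Se@@:7](=[O:5])[CH2:4]/[CH:8]=[CH:9]/c1ccccc1` is an allylic selenoxide. Its selenium atom Se7 carries a methyl group, the oxygen O5 through a double bond, and the methylene carbon C4, and it is a stereocentre as drawn. C4 is joined to C8, and C8 is joined by a double bond to C9, which bears a phenyl ring and one hydrogen; C4 and the phenyl ring lie trans across that double bond. The product `[CH2:4]=[CH:8][C@@H:9]([O:5][Se:7]C)c1ccccc1` is a selenenate ester with an allylic carbon on its oxygen. Se7-O5 drops to a single bond, C9-C8 drops to a single bond, and C8-C4 rises to a double bond. C9 carries O5, the phenyl ring, one hydrogen and C8, and it is a stereocentre as drawn. Se7 has two partners in the product, the methyl group and O5, and C4 is a terminal methylene carbon. In the transition state the reacting atoms form a ring of five atoms: Se7, O5, C9, C8 and C4. All energies are electronic energies in the gas phase; both levels are run on one set of geometries, from B3LYP-D3(BJ)/def2-SVP; by reaction energy is meant the difference between the reactant and the product, each at its lowest located minimum. At B3LYP-D3(BJ)/def2-SVP this step's reaction energy is -13.7 kcal/mol; at B3LYP-D3(BJ)/def2-TZVP it is -6.8 kcal/mol: a shift of +6.9 kcal/mol. For this class (139 counted steps), shifts run from +6.5 kcal/mol to +13.0 kcal/mol in eight cases of ten, with a median of +11.6 kcal/mol; this step is among those counted and lies inside that span. For a further step in this class, its reaction energy at B3LYP-D3(BJ)/def2-SVP plus 11.6 kcal/mol stands for the one at B3LYP-D3(BJ)/def2-TZVP, give or take 5.1 kcal/mol, as far as that span reaches from the median; the margin is on the shift between the two levels alone, not on how accurate either level is. Worked on this step, -13.7 kcal/mol plus 11.6 kcal/mol makes -2.1 kcal/mol; the calculation at B3LYP-D3(BJ)/def2-TZVP has -6.8 kcal/mol; the two values lie 4.7 kcal/mol apart, inside the margin.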